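Which bonds have to be made and broken when these two molecules combine, as in `Cl[C:6]#[N+:8][O-:5].Fc1ccc([C:3](c2ccccc2)=[S:2])cc1>>Fc1ccc([C@@:3]2(c3ccccc3)[O:5][N:8]=[C:6](Cl)[S:2]2)cc1`?

As drawn, from left to right, this step is a 1,3-dipolar cycloaddition of a nitrile oxide to a thiocarbonyl group.

Start with the bonds themselves. Two bonds have to be made: C6-S2 and O5-C3. C6-S2 joins the carbon of the nitrile oxide to the sulfur of the thiocarbonyl group, and O5-C3 joins the oxygen of the nitrile oxide to the thiocarbonyl carbon. No link between two atoms disappears from the drawing, but two of the drawn bonds appear with a new order on the product side. S2-C3 drops to a single bond. C6-N8 is drawn triple on the left and double on the right.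

Now look at the molecules that carry those bonds. The first reactant, `[O-:5][N+:8]#[C:6]Cl`, is a chain of four atoms: chlorine on C6, then N8 with a formal positive charge, then O5 with a formal negative charge. The second reactant, `Fc1ccc([C:3](=[S:2])c2ccccc2)cc1`, has C3 at its centre, with S2 as its doubly bonded partner. C3 also bears a phenyl ring and a second benzene ring with fluorine para to C3.

The right-hand side is one neutral molecule, `Fc1ccc([C@@:3]2(c3ccccc3)[O:5][N:8]=[C:6](Cl)[S:2]2)cc1`, with no formal charges. Its five-membered ring reads C3, O5, N8, C6, S2 and back to C3. C3 now has four different partners, namely O5, S2 and the two aryl rings, and the drawing gives this centre one definite configuration. Chlorine stands on the ring carbon C6.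

The energies are electronic, in the gas phase; reaction energies are differences between the separate, relaxed molecules of the two sides; one set of geometries, optimised at B3LYP-D3(BJ)/def2-SVP, serves both levels.

At B3LYP-D3(BJ)/def2-SVP this step's reaction energy is -41.7 kcal/mol; at B3LYP-D3(BJ)/def2-TZVP it is -39.4 kcal/mol; the shift is +2.3 kcal/mol.

Over 74 counted steps of this class, the same change of level shifts the reaction energy by +2.2 kcal/mol in the median, by +1.0 kcal/mol to +3.1 kcal/mol in eight of ten; among those counted, this step lies inside that span.

Given a further step of the class, the estimate of the reaction energy at B3LYP-D3(BJ)/def2-TZVP is the value at B3LYP-D3(BJ)/def2-SVP plus 2.2 kcal/mol, allowing 1.2 kcal/mol, that span's farthest reach from its median; the margin tells how well the one level can stand in for the other in this class, not how accurate either is; 1.2 kcal/mol of margin on a median of 2.2 kcal/mol is more than half: what carries to a further step is the direction of the shift more than its size.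

This step by the rule: -41.7 kcal/mol plus 2.2 kcal/mol comes to -39.5 kcal/mol, against -39.4 kcal/mol at B3LYP-D3(BJ)/def2-TZVP; the difference, 0.1 kcal/mol, is inside the margin; taken over unchanged, the value at B3LYP-D3(BJ)/def2-SVP would lie 2.3 kcal/mol from the one at B3LYP-D3(BJ)/def2-TZVP. On the same geometries the more reliable ωB97M-V/def2-TZVP gives this step a reaction energy of -51.4 kcal/mol.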